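In `C/[CH:4]=[CH:9]/[CH2:5][CH2:3]/[CH:7]=[CH:2]/c1ccco1` two carbon-carbon double bonds are joined through a chain of two methylene groups, C5 and C3. The outer end of one double bond, C4, bears a methyl group; the outer end of the other, C2, bears a furan ring attached through the carbon next to its oxygen. Both double bonds are drawn trans. The product `C[C@@H:4]([CH:9]=[CH2:5])[C@@H:2](c1ccco1)[CH:7]=[CH2:3]` holds the same six labelled carbons in a new connectivity. C4-C2 forms, joining the two substituted ends, and C5-C3 breaks between the two methylene groups. C9-C5 and C3-C7 each rise to a double bond, leaving C5 and C3 as terminal methylene ends. C4-C9 and C7-C2 each drop to a single bond. C4 and C2 become neighbouring stereocentres, one with the methyl group and one with the furan ring, and the double bond that stood next to the furan ring in the reactant is gone from that position in the product. At the saddle point the reacting atoms form a ring of six atoms in a chair shape. Its geometry and those of the minima on both sides were optimised at B3LYP-D3(BJ)/def2-SVP, and every other level named below is a single point on these structures. How high is the barrier, what does the rearranged skeleton cost, and how does each number depend on the level chosen? As a convention, what follows is electronic energy at B3LYP-D3(BJ)/def2-SVP in the gas phase wherever nothing else is named, with each barrier counted from the reactant at its lowest located minimum. For the step as optimised, the calculation finds a barrier in electronic energy above the reactant at its lowest located minimum at B3LYP-D3(BJ)/def2-SVP in the gas phase that comes to 34.3 kcal/mol. The product side stands at a reaction energy of 9.1 kcal/mol in electronic energy between the separate, relaxed molecules of the two sides at B3LYP-D3(BJ)/def2-SVP in the gas phase. Keeping the basis set of the geometry and exchanging the functional yields a barrier in electronic energy above the reactant at its lowest located minimum at PBE0-D3(BJ)/def2-SVP//B3LYP-D3(BJ)/def2-SVP in the gas phase that comes to 37.3 kcal/mol. With the triple-zeta basis, going from B3LYP-D3(BJ)/def2-SVP to PBE0-D3(BJ)/def2-TZVP//B3LYP-D3(BJ)/def2-SVP, in electronic energy in the gas phase, raises the barrier, counted from the reactant at its lowest located minimum, by 2.3 kcal/mol. Both of these levels have their reaction energy too, the second one being a reaction energy of 9.6 kcal/mol in electronic energy between the separate, relaxed molecules of the two sides at PBE0-D3(BJ)/def2-TZVP//B3LYP-D3(BJ)/def2-SVP in the gas phase. Next in line is a barrier in electronic energy above the reactant at its lowest located minimum at M06-2X/6-311+G(d,p)//B3LYP-D3(BJ)/def2-SVP in the gas phase that comes to 37.6 kcal/mol. The same functional in its other basis set shows a barrier in electronic energy above the reactant at its lowest located minimum at M06-2X/def2-TZVP//B3LYP-D3(BJ)/def2-SVP in the gas phase that comes to 38.5 kcal/mol. Against the level of the geometry, going from B3LYP-D3(BJ)/def2-SVP to M06-2X/def2-TZVP//B3LYP-D3(BJ)/def2-SVP, in electronic energy in the gas phase, raises the barrier, counted from the reactant at its lowest located minimum, by 4.2 kcal/mol. For the remaining level, going from B3LYP-D3(BJ)/def2-SVP to ωB97X-D/6-311+G(d,p)//B3LYP-D3(BJ)/def2-SVP, in electronic energy in the gas phase, raises the barrier, counted from the reactant at its lowest located minimum, by 6.1 kcal/mol. Its energy balance between the two sides is a reaction energy of 6.6 kcal/mol in electronic energy between the separate, relaxed molecules of the two sides at ωB97X-D/6-311+G(d,p)//B3LYP-D3(BJ)/def2-SVP in the gas phase.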